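Read off `Fc1ccccc1[C:9]#[N+:6][S-:4].CO[CH:5]=[CH2:3]>>CO[C@@H:5]1[S:4][N:6]=[C:9](c2ccccc2F)[CH2:3]1`, the bonds to make are C9-C3 and S4-C5, and two bonds change their order: C9-N6 goes from the triple bond drawn to a double bond, and C3-C5 drops to a single bond.

The step drawn here, read from left to right, is a 1,3-dipolar cycloaddition of a nitrile sulfide to an alkene.

The nitrile sulfide is a chain of three atoms, with C9 triple-bonded to N6 and N6 single-bonded to S4. N6 carries the formal positive charge and S4 the formal negative charge. C9, the carbon end of the chain, carries a phenyl ring, and that ring has a fluorine on the carbon next to the point of attachment, which makes it an ortho-fluorophenyl group. S4, the other end, carries nothing beyond N6.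

The alkene is methyl vinyl ether. Its double bond runs between C5 and C3. C5 carries the methoxy group and one hydrogen, and C3 is a methylene end with two hydrogens.

The two ends of the chain pair off with the two alkene carbons: C9 takes the methylene end C3, and S4 takes C5, the carbon with the methoxy group. All the atoms of both molecules end up in the product, and the nitrogen-sulfur bond stays in place.

The product has a new five-membered ring of S4, N6, C9, C3 and C5, and the formal charges are gone. In it C9 bears the aryl group and a double bond to N6, C3 is a ring methylene, and C5, now a stereocentre, bears the methoxy group, one hydrogen and S4.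

Geometries from B3LYP-D3(BJ)/def2-SVP; on them electronic energies in the gas phase, barriers from the separated molecules.

At B3LYP/def2-SVP this step's barrier is 11.9 kcal/mol, at B3LYP-D3(BJ)/def2-SVP 4.4 kcal/mol: a move by -7.5 kcal/mol.

The class's own record, 453 steps computed alike: a median move of -9.6 kcal/mol, eight of ten from -11.5 kcal/mol to -7.5 kcal/mol: this step lies at the upper edge of that span.

For a next step of this class computed alike: add the class's median to the barrier at B3LYP/def2-SVP and allow for 2.1 kcal/mol: so near the sum came to the barrier at B3LYP-D3(BJ)/def2-SVP in eight of ten or more of these steps.

Tried on this step: 2.3 kcal/mol expected, 4.4 kcal/mol found at B3LYP-D3(BJ)/def2-SVP: off by 2.1 kcal/mol, inside the allowance.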